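`CC(=O)[N-:2][N+:8](C)=[CH2:7].CS[C:9]#[CH:1]`

Notes to self on this cycloaddition. Bonds to make: C7-C1 forms and N2-C9 forms. Nothing is broken outright. The starting pair is `CC(=O)[N-:2][N+:8](C)=[CH2:7]` and `CS[C:9]#[CH:1]`, and the ring compound that comes out is `CS[C:9]1=[CH:1][CH2:7][N:8](C)[N:2]1C(C)=O`.

Reading the drawings: C7 is the methylene end of the ylide, double-bonded to the positively charged N8, which also carries a methyl group. N8 is bonded to N2, the nitrogen with the formal negative charge and the acetyl group. In the alkyne, C1 is the terminal carbon with its hydrogen, and C9 carries the methylthio group. The methylene end goes to the terminal carbon and the acylated nitrogen goes to the sulfur-bearing carbon. Alongside the new bonds, C7-N8 drops to a single bond. The triple bond between the alkyne carbons is drawn as a double bond in the product. The product ring as drawn has five members, and both formal charges are gone.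

All the structures, the saddle point and the minima on both sides of it, were optimised once; any other level named below is a single point on those structures. For the energies, the convention of these notes: the level is B3LYP-D3(BJ)/def2-SVP in the gas phase and the energies are given in electronic energy, unless something else is named; a barrier is counted from the separated molecules.

Questions to keep in mind. How high is the barrier at the level of the geometries? What do the other two levels give for it? How much energy does ring closure release at each?

Barriers come ahead of everything else: on the geometries optimised at B3LYP-D3(BJ)/def2-SVP, the saddle point's and those of the minima on both sides, the barrier in electronic energy above the separated molecules in the gas phase comes to 1.4 kcal/mol at B3LYP-D3(BJ)/def2-SVP, 10.5 kcal/mol at B3LYP/6-31G(d) and 5.6 kcal/mol at B3LYP-D3(BJ)/def2-TZVP.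

Now the reaction energies, in the same order of levels. The geometry's own level has a reaction energy in electronic energy between the separate, relaxed molecules of the two sides at B3LYP-D3(BJ)/def2-SVP in the gas phase that comes to -63.7 kcal/mol. Next in line stands a reaction energy in electronic energy between the separate, relaxed molecules of the two sides at B3LYP/6-31G(d)//B3LYP-D3(BJ)/def2-SVP in the gas phase that comes to -55.2 kcal/mol. The third single point shows a reaction energy in electronic energy between the separate, relaxed molecules of the two sides at B3LYP-D3(BJ)/def2-TZVP//B3LYP-D3(BJ)/def2-SVP in the gas phase that comes to -54.4 kcal/mol.

Finally the shifts of the barrier against the geometry's own level. As the calculation has it, going from B3LYP-D3(BJ)/def2-SVP to B3LYP/6-31G(d)//B3LYP-D3(BJ)/def2-SVP, in electronic energy in the gas phase, raises the barrier, counted from the separated molecules, by 9.1 kcal/mol. For the remaining level, going from B3LYP-D3(BJ)/def2-SVP to B3LYP-D3(BJ)/def2-TZVP//B3LYP-D3(BJ)/def2-SVP, in electronic energy in the gas phase, raises the barrier, counted from the separated molecules, by 4.1 kcal/mol.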